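`CC(=O)[C@@H:6]([CH2:7]c1ccccc1)[O:8][CH:1]=[O:9]`

In the reactant, the stereocentre C6 carries an acetyl group, a hydrogen and the ester oxygen O8, and its neighbour C7 is a methylene carbon bearing a phenyl group: `CC(=O)[C@@H:6]([CH2:7]c1ccccc1)[O:8][CH:1]=[O:9]>>CC(=O)/[CH:6]=[CH:7]\c1ccccc1.[O:8]=[CH:1][OH:9]`. As drawn, from left to right, this step is an ester pyrolysis (syn elimination of an acid from a carboxylic or carbonic ester).

The left side holds a single molecule, a ketone with a formate ester on the carbon next to its carbonyl group. The right side holds two molecules: an unsaturated ketone, with the acetyl group on C6 and the phenyl group on C7, and formic acid. As drawn, the acetyl and phenyl groups stand on the same side of the double bond between C6 and C7, and the stereocentre at C6 is gone. H7-O9 forms and H7-C7 breaks: H7 passes from C7 to O9. C6-O8 also breaks, which detaches the formate unit from the carbon chain. C7-C6 rises to a double bond. Within the formate unit, O8-C1 rises to a double bond and C1-O9 drops to a single bond, which makes O8 the carbonyl oxygen of formic acid and O9 its hydroxyl oxygen. At the transition state, the reacting atoms H7, O9, C1, O8, C6 and C7 form a ring of six atoms.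

All energies are electronic energies in the gas phase; both levels are run on one set of geometries, from B3LYP-D3(BJ)/def2-SVP; by reaction energy is meant the difference between the separate, relaxed molecules of the two sides. At B3LYP-D3(BJ)/def2-SVP this step's reaction energy is 17.3 kcal/mol; at ωB97M-V/def2-TZVP it is 19.3 kcal/mol, a shift of +2.0 kcal/mol. In this class, with 220 steps counted, shifts run from -3.3 kcal/mol to -0.9 kcal/mol in eight cases of ten, with a median of -2.0 kcal/mol; this step, one of those counted, lies over that span. As to a further step of the class, take 2.0 kcal/mol off the value at B3LYP-D3(BJ)/def2-SVP, and the result estimates that step's reaction energy at ωB97M-V/def2-TZVP; 1.3 kcal/mol is the margin, as far as that span reaches from the median; the margin is on the shift between the two levels alone, not on how accurate either level is. This step by the rule: 17.3 kcal/mol less 2.0 kcal/mol comes to 15.3 kcal/mol; the value computed at ωB97M-V/def2-TZVP is 19.3 kcal/mol, a gap of 4.0 kcal/mol, outside the margin.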